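`C[N:2]=[CH2:1].[O:7]=[NH+:5][O-:6]`

Student: If a paper quotes one barrier for this cycloaddition, how much does that number move when the level of theory is changed?

Tutor: Start with the bonds. Two new bonds are needed: C1-O7 forms and N2-O6 forms. You can read this off the labelled reaction, `C[N:2]=[CH2:1].[O:7]=[NH+:5][O-:6]>>C[N:2]1[O:6][NH:5][O:7][CH2:1]1`. The imine `C[N:2]=[CH2:1]` offers its methylene carbon C1 and its nitrogen N2, which carries a methyl group. The other molecule, `[O:7]=[NH+:5][O-:6]`, has the two oxygen atoms O6 and O7 on either side of N5, which bears a hydrogen and a formal positive charge, while O6 is drawn with the negative charge. In the product `C[N:2]1[O:6][NH:5][O:7][CH2:1]1` both charges are gone. C1-N2 drops to a single bond, and N5-O7 drops to a single bond as well. At the saddle point the reacting atoms C1, N2, O6, N5 and O7 form a ring of five atoms.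

Now the energies, and a convention before any of them: barriers are counted from the separated molecules; unless something else is named they are given in electronic energy, in the gas phase, at B3LYP-D3(BJ)/def2-SVP. The saddle point and the minima on both sides were optimised at that level, and each other level is a single point on those geometries.

What is open, then? What does the dispersion term do to the climb? Which way does the barrier go, and by how much, at each of the two levels with the triple-zeta basis?

Take the dispersion term as the opening item: at B3LYP-D3(BJ)/def2-SVP, in electronic energy, the D3(BJ) dispersion term lowers the barrier, counted from the separated molecules, by 3.6 kcal/mol. Next comes the change of level. The calculation finds that in electronic energy in the gas phase, the change from B3LYP-D3(BJ)/def2-SVP to M06-2X/def2-TZVP//B3LYP-D3(BJ)/def2-SVP raises the barrier, counted from the separated molecules, by 4.4 kcal/mol. For the remaining level it finds that in electronic energy in the gas phase, the change from B3LYP-D3(BJ)/def2-SVP to ωB97M-V/def2-TZVP//B3LYP-D3(BJ)/def2-SVP raises the barrier, counted from the separated molecules, by 4.5 kcal/mol.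

With the shifts in hand, here are the heights in the same sequence of levels: with the saddle point and the minima on both sides kept as optimised at B3LYP-D3(BJ)/def2-SVP, the barrier in electronic energy above the separated molecules in the gas phase comes to 34.5 kcal/mol at B3LYP-D3(BJ)/def2-SVP, 38.2 kcal/mol at B3LYP/def2-SVP, 39.0 kcal/mol at M06-2X/def2-TZVP and 39.1 kcal/mol at ωB97M-V/def2-TZVP.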